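`O=[c:1]1[o:9][c:4](-c2ccc(-c3ccccc3)s2)[n:7][s:2]1`

The bonds to account for are C4-O9, S2-C1, C4-N7 and C1-O9, and all four stand in this reaction: `O=[c:1]1[o:9][c:4](-c2ccc(-c3ccccc3)s2)[n:7][s:2]1>>O=[C:1]=[O:9].c1ccc(-c2ccc([C:4]#[N+:7][S-:2])s2)cc1`. The step drawn here, read from left to right, is a loss of carbon dioxide from a 1,3,4-oxathiazol-2-one to a nitrile sulfide.

The reactant, `O=[c:1]1[o:9][c:4](-c2ccc(-c3ccccc3)s2)[n:7][s:2]1`, is built on a five-membered heterocycle. Going round that ring, C1 is joined to O9, O9 to C4, C4 to N7, N7 to S2, and S2 back to C1. C1 is the carbonyl carbon of the ring: it carries an exocyclic oxygen by a double bond, and its two other neighbours are O9 and S2. C4 carries the one substituent of the ring, a thiophene ring joined through a carbon next to the thiophene sulfur. The other carbon next to that thiophene sulfur bears a phenyl group. N7 and S2 carry no substituent, and each has its two ring neighbours alone.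

One molecule goes in and two come out: `O=[C:1]=[O:9]`, which is carbon dioxide, and `[S-:2][N+:7]#[C:4]c1ccc(-c2ccccc2)s1`, the nitrile sulfide. Two bonds break, C4-O9 and S2-C1, and they cut the ring into two fragments. One fragment holds C1, O9 and the exocyclic oxygen. C1-O9 rises to a double bond, and this fragment leaves as carbon dioxide, with C1 between its two oxygens. The other fragment holds C4, N7 and S2 in an open chain, with the thiophene ring still on C4. C4-N7 stands as a triple bond in the nitrile sulfide. No new bond forms between atoms that were apart in the reactant. The thiophene and phenyl rings are drawn alike on both sides of the arrow.

The reactant and carbon dioxide are drawn with no formal charges. The nitrile sulfide is drawn with formal charges, which sit on two of the reacting atoms: N7 bears the positive charge and S2, the end atom of the chain, bears the negative charge.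

How far a bond has come means the share that it has made of its change in Wiberg bond order between the path's two ends; energies are electronic, at B3LYP-D3(BJ)/def2-SVP, in the gas phase, counted from the minimum at the reactant end of the path. The step has a barrier of 33.7 kcal/mol and a reaction energy of +7.7 kcal/mol. At the saddle point C4-O9 measures 2.04 Å (bond order 0.27) and S2-C1 measures 2.19 Å (bond order 0.53). On the mean the two breaking bonds have come 62% of their way at the saddle point; the 144 steps of its class computed alike show a median of 62%, eight of ten between 61% and 62%: this step lies at the upper edge of that span, within a point of its end. Cut in two at their median reaction energy, +8.4 kcal/mol, these steps stand so: the less uphill half has its saddle points at a median of 62%, the other half at 62%: within a point of each other: in this class the two halves do not part; this step is of the less uphill half. Its class beside two others computed alike, in the order of their median reaction energies; each gives that median and the median of how far the bonds have come at the saddle points: a 1,3-dipolar cycloaddition of a nitrile ylide to an alkene, 168 steps: -61.8 kcal/mol, 23%; a rearrangement of an isocyanide to a nitrile, 195 steps: -19.3 kcal/mol, 61%; this step's class, 144 steps: +8.4 kcal/mol, 62%. Over the steps of this step's class the bond in C4-O9's place is the further along at the saddle point in 100 of every 100, the one in S2-C1's place in 0; in 0 the two are level or no call can be made; in this step C4-O9 is the further along. In this step's class the bonds have come within one point of the class's median in eight of ten or more of the steps: so much to allow for on a next step of the class. On the same geometries the more reliable ωB97M-V/def2-TZVP gives this step a barrier of 41.8 kcal/mol and a reaction energy of +17.8 kcal/mol. At ωB97M-V/def2-TZVP the median reaction energy for this step's class would be about +17 kcal/mol in place of +8.4 kcal/mol. At ωB97M-V/def2-TZVP the median reaction energy for the 1,3-dipolar cycloaddition of a nitrile ylide to an alkene would be about -70 kcal/mol in place of -61.8 kcal/mol.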